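What has to happen to the atoms in `[H]/[N:7]=[C:4](\C)[CH2:1][CH:5](NN)[CH3:2]>>C[C:4]([NH2:7])=[CH2:1].NN[CH:5]=[CH2:2]`, and how high is the barrier of this step?

One bond has to form and two have to break: N7-H2 forms, and H2-C2 and C1-C5 break. Its class: steps of two public data sets, computed anew, in which bonds between the same elements form, break and change their order in the same pattern.

Start from the reactant, `[H]/[N:7]=[C:4](\C)[CH2:1][CH:5]([CH3:2])NN`, a single open-chain molecule with no formal charge on any atom. C2 is a methyl carbon, and H2 is one of its three hydrogens. C5 is the branch point: it bears C2, C1, one hydrogen and a hydrazinyl group attached through nitrogen. C1 is a methylene carbon that links C5 to C4. C4 is the imine carbon, with a methyl group of its own and a double bond to N7, and N7 bears one hydrogen. Along the chain, N7 and C2 stand four bonds apart, and H2 passes from C2 to N7. At the saddle point the reacting atoms N7, C4, C1, C5, C2 and H2 form a ring of six atoms.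

The bond orders change along the same stretch of chain: C4-N7 drops to a single bond, C4-C1 rises to a double bond and C5-C2 rises to a double bond. The loss of C1-C5 cuts the chain in two, so one molecule gives two. The fragment with C4 is the enamine `[CH2:1]=[C:4](C)[NH2:7]`, in which N7 is an amino nitrogen holding the former H2. The other fragment is the vinyl hydrazine `[CH2:2]=[CH:5]NN`: C5 keeps its hydrazinyl group and one hydrogen, and C2 is now a terminal methylene carbon.

Gas phase, electronic energies, barriers from the minimum at the reactant end of the path; the geometries come from B3LYP-D3(BJ)/def2-SVP. 50.6 kcal/mol at M06-2X/def2-TZVP, 52.3 kcal/mol at ωB97M-V/def2-TZVP: this step's barrier moves by +1.7 kcal/mol between the two. Over 41 steps of the class, computed alike, that change has a median of +1.7 kcal/mol; its middle eight tenths run from +0.6 kcal/mol to +2.3 kcal/mol: this step lies inside that span. Add the class's median to a barrier at M06-2X/def2-TZVP: in eight of ten or more of these steps the sum lay within 1.1 kcal/mol of the barrier at ωB97M-V/def2-TZVP; on a next step of the class allow for as much. For this step too the sum came within the allowance: 52.3 kcal/mol, 0.0 kcal/mol from its barrier at ωB97M-V/def2-TZVP; without the median added the miss is 1.7 kcal/mol; this step is one of the 41 steps counted.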